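Take the reaction as drawn, and look at what sits on and next to the reacting atoms: `COC(=O)O[C:4]1=[C:7](C(F)(F)F)[C@H:8]2CC[C@@H:5]1[C:1]2=[O:6]>>COC(=O)O[C:4]1=[CH:5]CC[CH:8]=[C:7]1C(F)(F)F.[C-:1]#[O+:6]`. The step drawn here, read from left to right, is a cheletropic loss of carbon monoxide from a cyclic ketone to a diene.

Start with the left side. What is the ketone here? Its carbonyl carbon, C1, carries O6 by a double bond and is joined to two ring carbons, C5 and C8. Each of those two carries one hydrogen and one methylene group, and the two methylene groups are bonded to each other. C5 is also bonded to C4, and C8 to C7. C4 and C7 are joined by a double bond, which gives you a six-membered carbon ring with C1 as a one-atom bridge across it, between C5 and C8. What do the alkene carbons carry? C4 bears the methyl carbonate group through an oxygen atom, and C7 bears the trifluoromethyl group.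

Which bonds change? Two bonds break, C8-C1 and C5-C1, and C1 and O6 depart as one molecule, drawn with a triple bond, a negative formal charge on C1 and a positive one on O6. In the ring, C4-C5 rises to a double bond, C8-C7 rises to a double bond, and C7-C4 drops to a single bond. Where does that put the substituents? The diene runs C5, C4, C7, C8, with the methyl carbonate group and the trifluoromethyl group on its two inner carbons.

Barriers are heights above the reactant at its lowest located minimum; every structure stays as optimised in the gas phase; a solvent model changes the energy alone; one level serves throughout, B3LYP-D3(BJ)/def2-SVP, and the energies are electronic. This step's barrier is 36.2 kcal/mol in a conductor-like polarizable continuum model of acetonitrile and 37.4 kcal/mol in the SMD (solvation model based on density) continuum model of acetonitrile; that makes a shift of +1.2 kcal/mol. Looking at all 453 counted steps of this class, the median of the shifts is +1.3 kcal/mol, and +1.0 kcal/mol to +2.1 kcal/mol is the span of eight in ten; this step is one of the counted; it lies within that span. If a further step of this class is in question, add 1.3 kcal/mol to its barrier in the conductor-like model of acetonitrile to estimate the one in the SMD model of acetonitrile, plus or minus 0.8 kcal/mol (so far does the span reach from its median); the margin is on the shift alone, not on how true either model is; the margin of this class is larger than half of its median shift (0.8 kcal/mol against 1.3 kcal/mol): in eight of ten counted steps the barrier shifts the same way, by +1.0 kcal/mol at one end and +2.1 kcal/mol at the other. Worked through for this step, 36.2 kcal/mol plus 1.3 kcal/mol equals 37.5 kcal/mol; computed in the SMD model of acetonitrile, the barrier is 37.4 kcal/mol; the gap, 0.1 kcal/mol, lies inside the margin; the barrier in the conductor-like model of acetonitrile, left as it is, lies 1.2 kcal/mol from the value computed in the SMD model of acetonitrile.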